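The nitrone `C/[N+:5]([O-:3])=[CH:1]/c1ccc(Cl)cc1` carries a methyl group and an oxygen, O3, on N5. N5 bears the formal positive charge and O3 the formal negative one. C1 holds one hydrogen and a chlorophenyl ring, with the chlorine in the para position, and is joined to N5 by a double bond. The alkyne `N#CC[C:2]#[CH:4]` is terminal: C4 holds one hydrogen, and C2 holds a cyanomethyl group, whose methylene carbon stands between the triple bond and the cyano group.

As drawn, from left to right, this step is a 1,3-dipolar cycloaddition of a nitrone to an alkyne. Two bonds form on the way to `C[N:5]1[O:3][CH:4]=[C:2](CC#N)[C@H:1]1c1ccc(Cl)cc1`: C1-C2 and O3-C4. Each new bond joins one end of the nitrone to one end of the alkyne, so both carbons of the triple bond gain a new partner. The product as drawn holds a ring of five atoms. Going round it, N5 is bonded to O3, O3 to C4, C4 to C2, C2 to C1, and C1 back to N5. C1-N5 drops to a single bond, and C2-C4, triple on the left of the reaction, stands as a double bond in the ring. N5 and O3 stay bonded, and the formal charges are gone. The methyl group stays on N5, the cyanomethyl group on C2 and the chlorophenyl ring on C1, which is a stereocentre in the product. The cyano group and the chlorine stand outside the ring and are drawn unchanged.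

For the energies that come next, energies are given in electronic energy at B3LYP-D3(BJ)/def2-SVP in the gas phase and a barrier is counted from the complex of the two partners, unless something else is named. Bond orders are Wiberg bond orders in the IAO basis. Along the path the bonds change in one stage.

How high is the barrier? In the calculation, the step carries a 19.0 kcal/mol barrier at B3LYP-D3(BJ)/def2-SVP in the gas phase, in electronic energy, above the complex of the two partners, beside a 21.4 kcal/mol barrier at ωB97M-V/def2-TZVP//B3LYP-D3(BJ)/def2-SVP in the gas phase, in electronic energy, above the complex of the two partners.

Where on the path does the transition state lie? The transition state comes at 42% of the stretch of the path in which the bonds change. How far have the bond changes come there? Judged by how far the bond changes have come at the transition state, 33% on average (under 40% early, over 60% late), the transition state is early; the per cent of the stretch says where it lies on the way, which is another measure.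

The atoms to look at are C1 with C2 and O3 with C4: 42% into the stretch of the path in which the bonds change, the electronic energy at B3LYP-D3(BJ)/def2-SVP in the gas phase stands at 19.0 kcal/mol above the complex of the two partners; C1-C2 is 2.24 Å long (bond order 0.31), O3-C4 is 1.99 Å long (0.38).

The same four atoms, C1, C2, O3 and C4, are the ones to look at again: 98% into that stretch the energy stands at -26.5 kcal/mol; C1-C2 is 1.60 Å long (bond order 0.92), O3-C4 is 1.42 Å long (1.02).

From the point at 98% of that stretch the energy has 10.6 kcal/mol yet to fall to the minimum at the product end of the path. The calculation gives a reaction energy of -37.1 kcal/mol at B3LYP-D3(BJ)/def2-SVP in the gas phase, in electronic energy, between the minima at the two ends of the path.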